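Which groups sit on the reacting atoms in `N[C@H:3]1[CH:6]=[CH:8][CH2:1]1>>N/[CH:3]=[CH:6]/[CH:8]=[CH2:1]`? On the left, C3 carries the amino group and one hydrogen, and it is the one stereocentre drawn. C1 is a methylene carbon with two hydrogens. C6 and C8 carry one hydrogen each.

The step drawn here, read from left to right, is an electrocyclic ring opening of a cyclobutene.

What is the reactant? It is a ring of four carbons with one double bond in it. Going round the ring, C3 is joined to C6, C6 to C8 by the double bond, C8 to C1, and C1 back to C3. The amino group stands on a ring carbon directly beside the double bond. The methylene carbon C1 is attached to the other end of that double bond. C3 and C1 are neighbours, joined by the single bond that lies opposite C6-C8 in the ring.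

Which bonds change? The ring bond C3-C1 breaks. C3-C6 rises to a double bond, C8-C1 rises to a double bond, and C6-C8 drops to a single bond. Nothing joins or leaves: no hydrogen moves, the amino group stays on C3, and the four carbons keep their sequence C3, C6, C8, C1.

What is new in the product on the right? The ring is gone, and in its place stands an open chain of four carbons with two double bonds joined by a single bond. The stereocentre at C3 is gone too: C3 now bears the amino group at one end of the chain, and C1 is a methylene end at the other. The C3-C6 double bond is drawn trans, with the amino group and C8 on opposite sides of it.

The geometries come from B3LYP-D3(BJ)/def2-SVP; the barriers, electronic energies in the gas phase, count from the reactant at its lowest located minimum.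

-1.1 kcal/mol: by so much this step's barrier moves from B3LYP-D3(BJ)/def2-SVP, 20.9 kcal/mol, to B3LYP-D3(BJ)/def2-TZVP, 19.8 kcal/mol.

Among the 208 steps of its class computed alike the median move is -2.1 kcal/mol; between -2.4 kcal/mol and -1.6 kcal/mol lie eight of ten: this step lies over the upper end of that span.

Add the class's median to a barrier at B3LYP-D3(BJ)/def2-SVP: in eight of ten or more of these steps the sum lay within 0.5 kcal/mol of the barrier at B3LYP-D3(BJ)/def2-TZVP; on a next step of the class allow for as much.

Held against this step: the sum, 18.8 kcal/mol, lies 1.0 kcal/mol from the barrier at B3LYP-D3(BJ)/def2-TZVP, 19.8 kcal/mol: outside the allowance.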